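A: Start with what is drawn, `COC(=O)O[C:3]([CH2:9][CH2:8][CH:7]=[CH2:1])=[CH2:2]`. C3 carries the oxygen of the methyl carbonate group and a double bond to the methylene end C2, and its third neighbour is the methylene C9. C9 is joined to the methylene C8, C8 to the methine C7, and C7 is doubly bonded to the methylene end C1.

B: So the carbonate group sits on one reacting atom, and the other five reacting carbons carry only hydrogens as substituents. Which bonds change?

A: C1-C2 forms and C8-C9 breaks. C7-C8 and C9-C3 rise to double bonds, while C1-C7 and C3-C2 drop to single bonds. Written out, the step is `COC(=O)O[C:3]([CH2:9][CH2:8][CH:7]=[CH2:1])=[CH2:2]>>COC(=O)O[C:3](=[CH2:9])[CH2:2][CH2:1][CH:7]=[CH2:8]`. Drawn without labels, the product is the reactant again.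

B: Then where is the fork, if both paths share one set of bonds?

A: In the shape. The reacting atoms form a ring of six atoms at the transition state, and the two paths go by the names chair and boat.

B: What would one expect from the structures alone?

A: The forecaster judged the chair to be the natural arrangement for a six-membered array of this kind. It reasoned that the chair would stagger the two allyl-like halves with nothing eclipsed. The boat was expected to bring hydrogens into eclipse and to carry a destabilising orbital interaction across the middle of the ring. The forecaster assumed that the oxygen group would shift both barriers equally and would leave their difference alone. The forecaster expected that the chair transition state would lie below the boat, by a margin typical of a parent-like system. The level is ωB97M-V/def2-TZVP//B3LYP-D3(BJ)/def2-SVP in the gas phase and the energies are given in electronic energy, unless something else is named; a barrier is counted from the reactant at its lowest located minimum. The blind forecast that the chair path would have the lower barrier holds: the barrier in electronic energy above the reactant at its lowest located minimum at ωB97M-V/def2-TZVP//B3LYP-D3(BJ)/def2-SVP in the gas phase on the boat path, 45.1 kcal/mol, is higher than that on the chair path, 37.8 kcal/mol. On the size of the margin, the blind forecast of 6.0 kcal/mol for the gap by which the chair path would lie below the other, both barriers taken in electronic energy above the reactant at its lowest located minimum at ωB97M-V/def2-TZVP//B3LYP-D3(BJ)/def2-SVP in the gas phase, came out 1.3 kcal/mol too small, which counts as a hit.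

B: Now each path in turn. What does the optimised chair transition state show at the two bonds in play?

A: The calculation has lengths of 2.02 Å for C1-C2 and 2.02 Å for C8-C9 at the chair transition state. Bond orders are Wiberg bond orders in the IAO basis, at B3LYP-D3(BJ)/def2-SVP. C1-C2 has made 52% of its change in bond order at the chair transition state, and C8-C9 has made 48% of its change in bond order.

B: And the boat, at those two bonds?

A: The optimised boat structure shows lengths of 2.14 Å for C1-C2 and 2.15 Å for C8-C9 at the boat transition state. C1-C2 has made 45% of its change in bond order, and C8-C9 has made 55% of its change in bond order.

B: Where do the two saddle points stand along their paths?

A: The transition state is central in both paths.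

B: And the two sides of the reaction?

A: The reaction energy in electronic energy between the separate, relaxed molecules of the two sides at ωB97M-V/def2-TZVP//B3LYP-D3(BJ)/def2-SVP in the gas phase on the chair path, 0.0 kcal/mol, and that on the boat path, 0.0 kcal/mol, are about the same.

B: Then the barriers, as a difference.

A: In the calculation, the barrier in electronic energy above the reactant at its lowest located minimum at ωB97M-V/def2-TZVP//B3LYP-D3(BJ)/def2-SVP in the gas phase of the boat path lies 7.3 kcal/mol above that of the chair path. The chair path is favoured over the boat path, of the paths computed.

B: What do the energies from the geometry optimisation itself give?

A: There, the barrier in electronic energy above the reactant at its lowest located minimum at B3LYP-D3(BJ)/def2-SVP in the gas phase on the boat path, 39.5 kcal/mol, is higher than that on the chair path, 33.4 kcal/mol.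

B: Set the two transition states side by side, bond by bond.

A: The share of its change in bond order that C1-C2 has made at the boat transition state, 45%, is smaller than that at the chair transition state, 52%, and the share of its change in bond order that C8-C9 has made at the chair transition state, 48%, is smaller than that at the boat transition state, 55%. For the distances, C1-C2 at the boat transition state, 2.14 Å, is longer than that bond at the chair transition state, 2.02 Å, and C8-C9 at the chair transition state, 2.02 Å, is shorter than that bond at the boat transition state, 2.15 Å.

B: Does the C1-C2 distance at the transition state go along with the barrier here?

A: In this pair the lower barrier in electronic energy above the reactant at its lowest located minimum at ωB97M-V/def2-TZVP//B3LYP-D3(BJ)/def2-SVP in the gas phase goes with the shorter C1-C2 distance at the transition state.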